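Begin at the reactant end of the path, before any bond has started to change. The step as drawn is `N#CC[N:3]=[N+:1]=[N-:5].O=C(C(F)(F)F)[CH:2]=[CH2:9]>>N#CC[N:3]1[N:1]=[N:5][CH2:9][C@H:2]1C(=O)C(F)(F)F`. As drawn, from left to right, this step is a 1,3-dipolar cycloaddition of an azide to an alkene.

The left side holds two separate molecules. One is cyanomethyl azide, a chain of three nitrogens, N3, N1 and N5, with N1 in the middle. N1 carries a formal positive charge, N5 at the open end of the chain carries a formal negative charge, and N3 is neutral. N3 bears the substituent of this molecule: a methylene carbon, which carries the cyano group. N5 bears nothing at all.

The other molecule is a vinyl ketone. Its alkene is C2-C9, drawn as a double bond. C2 carries one hydrogen and the carbonyl carbon of the ketone, and that carbonyl carbon carries the trifluoromethyl group. C9 is a methylene end with two hydrogens and no other substituent.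

Now read across the arrow. Two bonds form: N3-C2 and N5-C9. The nitrogen with the cyanomethyl group joins the alkene carbon with the ketone, and the bare end of the azide joins the methylene end of the alkene. N3-N1 drops to a single bond, and C2-C9 drops to a single bond. N1-N5 is drawn as a double bond on both sides of the arrow. The formal charges on N1 and N5 are gone from the product.

The product is one molecule with a five-membered ring made of N3, N1, N5, C9 and C2: three nitrogens in a row and then two carbons. N3 still bears the cyanomethyl group. C2 still bears its hydrogen and the ketone, and it is drawn with a defined configuration. C9 is now a ring methylene bonded to N5. The cyano group, the ketone carbonyl and the trifluoromethyl group stand in the product as they stood in the reactants.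

At the saddle point the reacting atoms form a ring of five atoms, and the ketone carbonyl there is s-trans to the reacting C2-C9 double bond. How far have N3-C2 and N5-C9 come at that point?

Energies are electronic, at B3LYP-D3(BJ)/def2-SVP in the gas phase, counted from the complex of the two partners; how far a bond has come means the share made of its change in Wiberg bond order between the path's two ends. The step has a barrier of 17.7 kcal/mol and a reaction energy of -19.9 kcal/mol. At the saddle point N3-C2 measures 2.16 Å (bond order 0.31) and N5-C9 measures 1.99 Å (bond order 0.46). 39%: so far, on the mean, the two forming bonds have come at the saddle point; over 434 steps of the class, computed alike, the median is 35%, and the middle eight tenths run from 26% to 39%: this step lies at the upper edge of that span, within a point of its end. Of these steps the half with a reaction energy of -21.0 kcal/mol or under has its saddle points at a median of 34%, the other half at 37%: in this class the bonds have come less far at the saddle points of the more downhill steps; this step is of the less downhill half. Three classes, computed alike and ordered by their median reaction energies, each with that median and, behind it, the median of how far the bonds have come at its saddle points: 149 steps of the kind a 1,3-dipolar cycloaddition of a nitrile imine to an alkyne: -107.9 kcal/mol, 15%; this step's own class, 434 steps: -21.0 kcal/mol, 35%; 508 steps of the kind a [1,5]-sigmatropic hydrogen shift: -3.4 kcal/mol, 49%. In this step's class the bonds have come within 9 points of the class's median in eight of ten or more of the steps: so much to allow for on a next step of the class; less far the more downhill that next step is.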